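Which bonds have to be made and broken in `C[Si:9](C)(C)[C:8](c1ccco1)=[O:5]>>C[Si:9](C)(C)[O:5][C:8]c1ccco1`?

The step drawn here, read from left to right, is a 1,2-shift of silicon from carbon to oxygen in an acylsilane.

Let us take this slowly, atom by atom. Si9-O5 is the bond to be made and Si9-C8 is the bond to be broken, and these two bonds share the silicon atom Si9. One further change lies between the other two reacting atoms: C8-O5, drawn as a double bond on the left, drops to a single bond on the right. All of these changes involve just three atoms: Si9, C8 and O5.

Now look at the reactant, a neutral molecule with no formal charges. C8 is the carbonyl carbon, and it has three neighbours: O5 through the double bond, Si9 through a single bond, and a carbon atom of a furan ring through another single bond. That ring has five members, four carbons and one oxygen, and C8 is attached at a ring carbon directly next to the ring oxygen. The ring oxygen is a separate atom from O5 and has no part in the bond changes. Si9 has four neighbours: C8 and three methyl groups. O5 is bonded to C8 alone.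

In the product, Si9 keeps its three methyl groups and has O5 as its new fourth neighbour. O5 bears two single bonds, one to Si9 and one to C8. C8 bears just two bonds, one to O5 and one to the furan carbon, and it carries no hydrogen.

In this class one molecule passes through the saddle point; level, geometries and harmonic frequencies: B3LYP-D3(BJ)/def2-SVP, gas phase; both barriers count from the reactant at its lowest located minimum.

Vibrations keep half a quantum each even at absolute zero: the zero-point energy; its change on the way to the saddle point goes into the barrier.

This reaction's barrier: 36.5 kcal/mol in electronic energy, 35.5 kcal/mol with zero-point energy; the correction is -1.0 kcal/mol.

Four in five of 81 counted reactions of the class show a correction from -1.1 kcal/mol to -0.4 kcal/mol, median -0.7 kcal/mol.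

Taking 0.7 kcal/mol off the electronic barrier of each of these reactions gave the one with zero-point energy to within 0.4 kcal/mol in at least four cases in five: the margin to keep.

Here: 35.8 kcal/mol with the median correction, 35.5 kcal/mol by the calculation: 0.3 kcal/mol apart, inside the margin.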